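Read the 2-furyl member as drawn: `c1cc[c:7]([O:9]/[CH:3]=[N:8]/c2ccco2)cc1>>c1cc[c:7]([N:8](c2ccco2)[CH:3]=[O:9])cc1`. C7 is a carbon of the phenyl ring and carries O9. O9 is joined to C3, C3 is joined by a double bond to N8, and N8 carries the 2-furyl group. The 2-fluorophenyl member, `Fc1ccccc1/[N:8]=[CH:3]/[O:9][c:7]1ccccc1>>Fc1ccccc1[N:8]([CH:3]=[O:9])[c:7]1ccccc1`, has the same phenoxy end and the same C3, and its N8 carries a benzene ring with fluorine on the carbon next to the point of attachment.

Which bonds have to change? The phenyl ring passes from oxygen to nitrogen: C7-N8 forms and C7-O9 breaks. O9-C3 rises to a double bond and C3-N8 drops to a single bond.

Where does the change sit? The two members differ in the group on N8, and N8 is an atom that gains a bond. The phenyl ring that moves is the same in both.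

What should that group do to the barrier? The forecaster reasoned that a nitrogen richer in electrons should attack C7 more willingly. It thought the 2-fluorophenyl group would pull electron density away from N8. It thought the ortho fluorine would also get in the way near the reacting atoms. The forecaster argued that the 2-furyl group would donate electron density into N8 and would stand less in the way. It expected the 2-furyl member to have the lower barrier, and it guessed a definite size for the gap.

Energies are given in electronic energy at ωB97M-V/def2-TZVP//B3LYP-D3(BJ)/def2-SVP in the gas phase, unless something else is named, and a barrier is counted from the reactant at its lowest located minimum. Concerning the order of the two members, the blind forecast that the 2-furyl member would have the lower barrier does not hold: the barrier in electronic energy above the reactant at its lowest located minimum at ωB97M-V/def2-TZVP//B3LYP-D3(BJ)/def2-SVP in the gas phase for the 2-fluorophenyl member, 44.5 kcal/mol, is lower than that for the 2-furyl member, 48.2 kcal/mol. The blind forecast of 2.5 kcal/mol for the gap by which the 2-furyl member would lie below the other, both barriers taken in electronic energy above the reactant at its lowest located minimum at ωB97M-V/def2-TZVP//B3LYP-D3(BJ)/def2-SVP in the gas phase, came out 6.2 kcal/mol too large. For the pair as a whole, the barrier in electronic energy above the reactant at its lowest located minimum at ωB97M-V/def2-TZVP//B3LYP-D3(BJ)/def2-SVP in the gas phase of the 2-furyl member lies 3.7 kcal/mol above that of the 2-fluorophenyl member.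

What do the two transition states look like? By bond order is meant the Wiberg bond order in the IAO basis, at B3LYP-D3(BJ)/def2-SVP. The group stands on N8. The bond to ask about next is C7-N8, and then C7-O9. The two members are about the same in the mean share of their change in bond order that the two forming and breaking bonds have made, the share of its change in bond order that C7-N8 has made, the share of its change in bond order that C7-O9 has made and the synchronicity, all at the transition state. For the pair of bonds within a single member, at the transition state of the 2-fluorophenyl member, C7-O9 and C7-N8 are about equally far along. On the place of the saddle point along the path, the transition state is central in both members.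

Where does the step end? Each product has the phenyl ring and the varied group on N8, with O9 joined to C3 by a double bond. The reaction energy in electronic energy between the separate, relaxed molecules of the two sides at ωB97M-V/def2-TZVP//B3LYP-D3(BJ)/def2-SVP in the gas phase for the 2-furyl member, -14.8 kcal/mol, is higher than that for the 2-fluorophenyl member, -16.6 kcal/mol.

How far does the difference hang on the level of theory? The barrier in electronic energy above the reactant at its lowest located minimum at B3LYP-D3(BJ)/def2-SVP in the gas phase for the 2-furyl member, 47.7 kcal/mol, is higher than that for the 2-fluorophenyl member, 43.1 kcal/mol.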